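Which bonds have to be made and broken here? Read the labels in `C[N+:6]([CH-:3][C:4](C1CC1)=[CH2:8])=[CH2:2]>>C[N:6]1[CH:3]=[C:4](C2CC2)[CH2:8][CH2:2]1` and you find one bond to make, C2-C8, and none to break outright. As drawn, from left to right, this step is a 1,5-electrocyclisation of a C-vinyl azomethine ylide.

What do you have on the left? You have an open chain with a formal plus charge on N6 and a formal minus charge on C3, and its two ends are the methylene carbons C2 and C8. What do you have on the right? You have a neutral five-membered ring that contains one nitrogen, with the new bond C2-C8 closing it. Now follow the double bonds. N6-C2 drops to a single bond, C4-C8 drops to a single bond, and C3-C4 rises to a double bond. What sits at the reacting atoms? You find a methyl group on N6 and a cyclopropyl group on C4, while C2 and C8 each carry two hydrogens on both sides of the arrow.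

A reaction energy here is the product side's energy less the reactant side's, taken between the reactant and the product, each at its lowest located minimum; geometries, harmonic frequencies and energies are all computed at B3LYP-D3(BJ)/def2-SVP in the gas phase; the class is one in which one molecule becomes another. This step's reaction energy is -40.0 kcal/mol in electronic energy and -38.2 kcal/mol with zero-point energy: a correction of +1.8 kcal/mol. Every vibration keeps some energy even at absolute zero, its zero-point energy; the number of molecules stays the same, so no free motion is traded for vibration: the correction comes from vibrations that have grown stiffer or softer. Whatever the class, over 14,077 computed steps in which one molecule becomes another, the largest with 26 non-hydrogen atoms, 0.0 kcal/mol is the median correction, and from -0.9 kcal/mol to +1.8 kcal/mol lie four in five; for any such step of a class not counted here the electronic reaction energy stands as the estimate; margin 1.8 kcal/mol. For the 124 steps counted in this class alone the correction has a median of +2.1 kcal/mol and spans +1.8 kcal/mol to +2.5 kcal/mol in four cases of five; the step told here stands at the lower end of that range. The reaction energy with zero-point energy of a further step of this class is estimated by its electronic reaction energy plus 2.1 kcal/mol, the margin being 0.4 kcal/mol, that range's farthest reach from its median; the two margins come from how far the corrections scatter; the error of the level itself is in neither. Worked on this step, the rule by the count of molecules keeps -40.0 kcal/mol; computed: -38.2 kcal/mol; 1.8 kcal/mol apart, inside the count's margin of 1.8 kcal/mol. With the class's median instead, -40.0 kcal/mol plus 2.1 kcal/mol makes -37.9 kcal/mol, 0.3 kcal/mol away from the computed -38.2 kcal/mol, inside the class's margin of 0.4 kcal/mol; here the class's rule comes nearer.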